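The question is which bonds the step `CC[S:4]([CH2:8][CH3:5])=[N:1]S(=O)(=O)CC(=O)OC>>[CH2:5]=[CH2:8].CC[S:4][NH:1]S(=O)(=O)CC(=O)OC` makes and breaks, and what separates its two sides. The bonds to be made and broken are H5-N1, which forms, and H5-C5 and C8-S4, which both break. As drawn, from left to right, this step is a syn elimination of a sulfilimine over five centres, the nitrogen taking the beta hydrogen, giving an alkene and a sulfenamide.

The left side is one molecule, `CC[S:4]([CH2:8][CH3:5])=[N:1]S(=O)(=O)CC(=O)OC`. Its sulfur, S4, bears two ethyl groups and is joined by a double bond to N1, and N1 bears a sulfonyl group. The far side of that sulfonyl group is a methylene carbon attached to a methyl ester. One ethyl group is the reacting one: its methylene carbon C8 is bonded to S4, and its methyl carbon C5 bears H5 among three hydrogens. N1 bears no hydrogen on this side. The right side holds two molecules: ethene, `[CH2:5]=[CH2:8]`, and the sulfenamide, `CC[S:4][NH:1]S(=O)(=O)CC(=O)OC`. Ethene consists of C5 and C8 with two hydrogens on each. C5-C8 rises to a double bond in ethene. In the sulfenamide, N1 bears the former H5 and the sulfonyl group, and the link between S4 and N1 is drawn as a single bond. S4 has two neighbours on this side, where it had three on the left. No species on either side is drawn with a formal charge.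

Both reaction energies are differences between the separate, relaxed molecules of the two sides, product side less reactant side; throughout this class one molecule becomes two; a single level serves throughout, B3LYP-D3(BJ)/def2-SVP in the gas phase, for geometries and harmonic frequencies too; each species counts as an ideal gas at 1 atm, 298.15 K; what is called the entropy term is minus the temperature times the change of entropy: plus where entropy is lost, minus where it is gained. This step's reaction energy is 2.2 kcal/mol in electronic energy and -11.7 kcal/mol in free energy: a correction of -13.9 kcal/mol. -11.8 kcal/mol is the entropy term by itself: splitting one molecule into two trades vibration for translation and rotation; the remaining -2.1 kcal/mol of the correction comes from zero-point energy and thermal enthalpy. Over 8,900 computed steps of every class in which one molecule becomes two (up to 27 non-hydrogen atoms), the median of the corrections is -15.2 kcal/mol and four in five fall between -17.1 kcal/mol and -13.4 kcal/mol; for a step whose class is not counted, that gives the rule by the count of molecules: electronic reaction energy less 15.2 kcal/mol, margin 1.9 kcal/mol. The margin is too narrow for some kinds of splitting, though, which take off about 18 kcal/mol. For the 95 steps counted in this class alone the correction has a median of -13.7 kcal/mol and spans -15.0 kcal/mol to -13.3 kcal/mol in four cases of five; this step's own correction lies inside that range. Knowing the class sharpens the estimate: take 13.7 kcal/mol off the electronic reaction energy of a further step to reach the one in free energy, margin 1.3 kcal/mol, and at least four in five of the counted corrections lie that near the median; it is the correction's spread that the margin measures: how accurate the reaction energy is at this level is another matter. On this step, by the count of molecules alone, 2.2 kcal/mol less 15.2 kcal/mol gives -13.0 kcal/mol, which lies 1.3 kcal/mol from the computed -11.7 kcal/mol: inside the count's margin of 1.9 kcal/mol. With the class known, 2.2 kcal/mol less 13.7 kcal/mol comes to -11.5 kcal/mol, which leaves 0.2 kcal/mol to the computed -11.7 kcal/mol, inside the class's margin of 1.3 kcal/mol; of the two the class's rule lands nearer.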